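The ring of atoms in which the bonds change in `C1C[N+:2]([O-:5])=[CH:9]C1.CS(=O)(=O)[C:6]#[N:3]>>CS(=O)(=O)[C:6]1=[N:3][C@@H:9]2CCC[N:2]2[O:5]1` holds five atoms at the saddle point: O5, N2 and C9 of the nitrone, with C6 and N3 of the nitrile. The nitrone, `[O-:5][N+:2]1=[CH:9]CCC1`, is cyclic. Its drawn ring has five members: N2, C9 and three methylene carbons. N2 carries a formal positive charge, and O5, bonded to N2, carries a formal negative charge. A double bond joins N2 to C9. The nitrile, `CS(=O)(=O)[C:6]#[N:3]`, has a triple bond between C6 and N3, and C6 bears a methanesulfonyl group, attached through sulfur. That sulfur also holds a methyl group and two oxygen atoms. The product is `CS(=O)(=O)C1=N[C@@H]2CCCN2O1`. As drawn, from left to right, this step is a 1,3-dipolar cycloaddition of a nitrone to a nitrile.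

Two bonds form between the partners. C9-N3 is a new bond from the ring carbon of the nitrone to the nitrogen of the nitrile. O5-C6 is a new bond from the oxygen of the nitrone to the carbon of the nitrile. Three bonds already present stay in place as links between their atoms. C9-N2 drops to a single bond. N3-C6, triple in the nitrile, is drawn as a double bond in the product. O5-N2 is drawn as a single bond on both sides of the arrow, while the formal charges on its two atoms are gone from the product.

The reacting atoms carry few groups. C9 bears one hydrogen and one ring methylene, and both remain on C9 in the product. N2 bears the other ring methylene next to it. O5 has N2 as its one neighbour in the nitrone. N3 has C6 as its one neighbour in the nitrile. C6 keeps the methanesulfonyl group throughout, and the group stands on the product's carbon-nitrogen double bond. In the product, C9 is a stereocentre, drawn as one configuration, with N2, N3, a hydrogen and a methylene carbon around it. The product has two five-membered rings, and they share C9-N2: the original ring of the nitrone and a new ring running through O5, C6, N3, C9 and N2.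

A bond's progress is the share made of its change in Wiberg bond order from end to end of the path; the energies, electronic, in the gas phase, at B3LYP-D3(BJ)/def2-SVP, count from the complex of the two partners. The step has a barrier of 13.0 kcal/mol and a reaction energy of -16.7 kcal/mol. At the saddle point C9-N3 measures 2.14 Å (bond order 0.34) and O5-C6 measures 1.76 Å (bond order 0.51). On the mean the two forming bonds have come 40% of their way at the saddle point; the 57 steps of its class computed alike show a median of 40%, eight of ten between 36% and 42%: this step lies inside that span. These steps split at their median reaction energy, -16.6 kcal/mol: the more downhill half has its saddle points at a median of 39%, the other half at 41%: in this class the bonds have come less far at the saddle points of the more downhill steps; this step is of the more downhill half. Three classes, computed alike and ordered by their median reaction energies, each with that median and, behind it, the median of how far the bonds have come at its saddle points: 54 steps of the kind a 1,3-dipolar cycloaddition of a nitrile imine to a carbonyl group: -42.9 kcal/mol, 26%; this step's own class, 57 steps: -16.6 kcal/mol, 40%; 73 steps of the kind a 1,5-electrocyclisation of a vinyldiazo compound to a 3H-pyrazole: -2.4 kcal/mol, 41%. Eight of ten or more of the steps of this step's class keep within 4 points of its median; allow for as much on a next step of the class; less far the more downhill that next step is. At the more reliable ωB97M-V/def2-TZVP the median reaction energy for the 1,5-electrocyclisation of a vinyldiazo compound to a 3H-pyrazole would be about -9 kcal/mol in place of -2.4 kcal/mol.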